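Student: How far does the number for this step depend on how it is computed, and what margin do I keep for a further step of its kind?

Tutor: Let us begin with the groups that sit on the reacting atoms, which the drawing shows directly: `COC(=O)C[C:1]#[N+:9][S-:7].c1ccc([C:3]#[CH:4])nc1>>COC(=O)C[c:1]1[n:9][s:7][cH:4][c:3]1-c1ccccn1`.

The step drawn here, read from left to right, is a 1,3-dipolar cycloaddition of a nitrile sulfide to an alkyne.

Two molecules stand on the left. One is `COC(=O)C[C:1]#[N+:9][S-:7]`, a methyl ester whose methylene carbon is bonded to C1. C1 is triple-bonded to N9, and N9 is bonded to the terminal sulfur, S7. N9 carries a formal positive charge and S7 a formal negative charge. The other is `[CH:4]#[C:3]c1ccccn1`, a pyridine with an alkyne on the ring carbon next to the ring nitrogen. That ring carbon is bonded to C3, and C3 is triple-bonded to C4, which carries a hydrogen.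

One molecule stands on the right: `COC(=O)C[c:1]1[n:9][s:7][cH:4][c:3]1-c1ccccn1`, with a new five-membered ring. Two bonds are new. C1-C3 forms between the carbon bearing the ester side chain and the carbon bearing the pyridine ring. S7-C4 forms between the sulfur and the carbon bearing the hydrogen. In the ring, C1 and C3 are neighbours, C4 stands between C3 and S7, and N9 links S7 to C1. No drawn connection is broken. C1-N9 and C3-C4, each triple on the left, stand as ring bonds on the right, and the formal charges on N9 and S7 are gone.

Each reaction energy is taken between the separate, relaxed molecules of the two sides; electronic energies in the gas phase are used throughout; the two levels differ in how the energy is computed, not in the structures: the geometries are those of B3LYP-D3(BJ)/def2-SVP.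

The reaction energy of this step is -88.4 kcal/mol at B3LYP-D3(BJ)/def2-SVP, -84.2 kcal/mol at B3LYP-D3(BJ)/def2-TZVP: the reaction energy shifts by +4.2 kcal/mol.

In this class, with 396 steps counted, the shift has its median at +3.0 kcal/mol; +1.8 kcal/mol to +4.3 kcal/mol holds eight of ten; this step is among those counted and lies inside that span.

On a further step of the class, the estimate of the reaction energy at B3LYP-D3(BJ)/def2-TZVP is the value at B3LYP-D3(BJ)/def2-SVP plus 3.0 kcal/mol, with a margin of 1.3 kcal/mol, that span's farthest reach from its median; it is the shift's spread that the margin measures: how near either level comes to the true value is another matter.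

On this step: -88.4 kcal/mol plus 3.0 kcal/mol gives -85.4 kcal/mol, where B3LYP-D3(BJ)/def2-TZVP gives -84.2 kcal/mol, 1.2 kcal/mol away, inside the margin.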